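Look first at what sits on the reacting atoms. In propane, `C[CH2:9]C`, C9 is the middle carbon: it carries two methyl groups and two hydrogens, one of them named H9a. In formamide, `N[CH:8]=[O:10]`, C8 is the carbonyl carbon, bonded to an amino group, to one hydrogen and, by a double bond, to O10. You have no charges as drawn and no third molecule.

What can these two do with each other? Three channels are told. Channel 3 reads `C[CH2:9]C.N[CH:8]=[O:10]>>C[CH:9](C)[CH:8](N)[OH:10]`. C9-H9a breaks, C9-C8 forms, H9a-O10 forms, and the carbonyl bond C8-O10 drops to a single bond. The reacting atoms form a ring of four atoms at the transition state. Channel 1 changes the same bonds in a ring of the same size; its product is drawn with a defined stereocentre at C8, `CC(C)[C@H](N)O`, while channel 3 is drawn without one, `CC(C)C(N)O`. These two channels are one and the same reaction, which gives both enantiomers, and any gap between their numbers comes only from the shapes of the structures computed, not from the stereo mark drawn. Channel 2 is a different reaction, `N[CH:8]=[O:10].C[CH2:9][CH3:2]>>N[CH2:8][OH:10].C[CH:9]=[CH2:2]`. There the labels are H9b on C9 and H2 on the neighbouring methyl carbon C2. H2-C2 breaks and H9b-C9 breaks, C8-H2 forms and O10-H9b forms, C9-C2 rises to a double bond, and C8-O10 drops to a single bond. The reacting atoms form a ring of six atoms, and the product side holds two molecules, `NCO` and `C=CC`.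

How would you rank the barriers from the drawings alone? The forecaster reasoned that a four-membered arrangement would force the hydrogen to sit at a sharp angle between two heavy atoms. It reasoned that a carbon-hydrogen bond would have to be given up there while the new carbon-carbon bond was only partly made. The forecaster thought that the amino group would leave C8 with little appetite for a new bond. Channels 1 and 3 were expected to be almost degenerate, with channel 3 a shade above. The six-membered arrangement of channel 2 should let two hydrogens move in a relaxed ring, and the forecaster expected its barrier to be the smallest of the three.

A word on the energies: barriers are counted from the separate reactants, each as the data set optimised it on its own; unless something else is named they are given in electronic energy, in the gas phase, at B3LYP-D3/TZVP. The energies are the RGD1 data set's own, at B3LYP-D3/TZVP; the set assigned each saddle point to its reaction with a trained classifier and reports no path followed from any of them at a DFT level; bond orders and charges are ours, at B3LYP-D3(BJ)/def2-SVP on the data set's geometries. On the ranking, the blind forecast that the barriers would rise in the order channel 2, channel 1 and channel 3 holds as far as the calculation tells them apart: in rising order of the barrier in electronic energy at B3LYP-D3/TZVP in the gas phase (above the separate reactants, each as the data set optimised it on its own): channel 2, 65.0 kcal/mol; channel 1, 81.7 kcal/mol, and channel 3, 82.4 kcal/mol, about the same.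

Now set the saddle points side by side, and note that bond orders are Wiberg bond orders in the IAO basis and charges are IAO charges, at B3LYP-D3(BJ)/def2-SVP on the data set's geometries. How far has each bond of channel 3 come? There C9-H9a has made 72% of its change in bond order at the transition state of channel 3, H9a-O10 has made 47% of its change in bond order, and C9-C8 has made 33% of its change in bond order. At the transition state of channel 3, C9-H9a is further along than C9-C8. Channel 1 gives you these shares: C9-H9a has made 72% of its change in bond order at the transition state of channel 1, H9a-O10 has made 47% of its change in bond order, and C9-C8 has made 34% of its change in bond order. And channel 2? In its ring C8-H2 has made 55% of its change in bond order at the transition state of channel 2, O10-H9b has made 56% of its change in bond order, and H9b-C9 has made 59% of its change in bond order. At the transition state of channel 2, C8-H2, O10-H9b and H9b-C9 are about equally far along.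

Where does the charge sit? The four-membered ring has C9 with a charge of -0.33 e at the transition state of channel 1 and H9a with a charge of 0.33 e. The six-membered ring has C9 with a charge of -0.25 e at the transition state of channel 2 and H9b with a charge of 0.25 e.

Next the reaction energies: in rising order of the reaction energy in electronic energy at B3LYP-D3/TZVP in the gas phase (between the molecules of the two sides, each as the data set optimised it on its own): channel 1, 5.3 kcal/mol, and channel 3, 5.3 kcal/mol, about the same; channel 2, 30.1 kcal/mol.

What can you say of the outcome? Between two of the barriers told, the barrier in electronic energy at B3LYP-D3/TZVP in the gas phase (above the separate reactants, each as the data set optimised it on its own) of channel 2 lies 16.7 kcal/mol below that of channel 1. No winner is named among these channels: the data set holds further channels from this reactant that are not told here.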